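In `C[Se@@:2]([CH2:5][C:9](c1ccc(F)cc1)=[CH2:1])=[O:8]>>C[Se:2][O:8][CH2:1][C:9](c1ccc(F)cc1)=[CH2:5]` you have to make one bond, C1-O8, and break one bond, C5-Se2. As drawn, from left to right, this step is a [2,3]-sigmatropic rearrangement of an allylic sulfoxide or selenoxide (the Mislow-Evans type).

What do you have on the left? Selenium, Se2, carries a methyl group, the oxygen O8 and the methylene carbon C5, and it is drawn as a stereocentre. C5 is joined to C9, the middle carbon of a three-carbon chain. C9 bears a six-membered aromatic ring with fluorine at the para position, and it is drawn with a double bond to C1, a terminal methylene carbon. What sits at the reacting atoms? C1 and C5 each carry two hydrogens, C9 carries none, and O8 is bonded to selenium alone.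

Which carbon does the oxygen reach? It reaches C1, the end of the chain opposite C5, the carbon that selenium lets go. How do the other bonds change? C9-C5 rises to a double bond, C1-C9 drops to a single bond, and Se2-O8 drops to a single bond. The methyl group on Se2 and the aromatic ring on C9 stand on neither list of changes. At the saddle point the reacting atoms form a ring of five atoms: C1, C9, C5, Se2 and O8.

What is new in the product? O8 now bridges Se2 and C1, so selenium bears the methyl group and O8, with no stereocentre drawn, and C5 is now the terminal methylene carbon.

Counted from the reactant at its lowest located minimum: electronic energies, gas phase, geometries from B3LYP-D3(BJ)/def2-SVP throughout. From B3LYP-D3(BJ)/def2-SVP to B3LYP-D3(BJ)/def2-TZVP this step's barrier goes from 8.5 kcal/mol to 11.2 kcal/mol: by +2.7 kcal/mol. Among the 99 steps of its class computed alike the median move is +5.9 kcal/mol; between +2.4 kcal/mol and +7.2 kcal/mol lie eight of ten: this step lies inside that span. In eight of ten or more of these steps the class's median, added to the barrier at B3LYP-D3(BJ)/def2-SVP, gave the barrier at B3LYP-D3(BJ)/def2-TZVP to within 3.5 kcal/mol: on a next step of the class computed alike allow for that much. For this step the sum is 14.4 kcal/mol and the barrier at B3LYP-D3(BJ)/def2-TZVP 11.2 kcal/mol: 3.2 kcal/mol apart, within the allowance; without the median added the miss is 2.7 kcal/mol; this step is one of the 99 steps counted.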